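Bonds to make and break, read by atom label off the drawn step: `Fc1cccc([C:2]#[N+:1][O-:6])c1.COC(=O)[C:8]#[C:9]C(F)(F)F>>COC(=O)[c:8]1[c:2](-c2cccc(F)c2)[n:1][o:6][c:9]1C(F)(F)F`. The step drawn here, read from left to right, is a 1,3-dipolar cycloaddition of a nitrile oxide to an alkyne.

Two bonds form, C2-C8 and O6-C9. Nothing on the list breaks outright. Note to self: the two triple bonds of the starting molecules, C2-N1 and C8-C9, each end up as bonds inside a ring. N1-O6 is drawn single on both sides, so the drawing shows no change there.

Now the nitrile oxide. Its reacting part is a chain of three atoms: C2 joined to N1 by a triple bond, N1 joined to O6 by a single bond. N1 carries a formal plus charge and O6 a formal minus charge, so the molecule is neutral overall, with the two charges on neighbouring atoms. C2 also bears a benzene ring, and that ring has one fluorine, meta to the carbon attached to C2. C2 and O6 are the two ends of the chain, and they are the atoms that take the new bonds. N1, in the middle, gets no new partner.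

The alkyne has two carbons, C8 and C9, and neither bears a hydrogen. C8 bears a methyl ester group, attached through its carbonyl carbon. C9 bears a trifluoromethyl group. The pairing as drawn matters here: C2 bonds to the ester-bearing C8, and O6 bonds to the trifluoromethyl-bearing C9.

The product has one new five-membered ring, closed by the two new bonds, with nitrogen and oxygen as neighbours in it and no formal charges left. C2 keeps the fluorophenyl ring, C8 the ester group and C9 the trifluoromethyl group, while N1 and O6 bear nothing outside the ring.

In this class two molecules meet at the saddle point; level, geometries and harmonic frequencies: B3LYP-D3(BJ)/def2-SVP; ideal gases, 298.15 K, 1 atm each; barriers count from the separated molecules. From electronic to Gibbs free energy a barrier adds three changes: zero-point energy, thermal enthalpy, and entropy times minus the temperature. This reaction's barrier: 4.2 kcal/mol in electronic energy, 19.1 kcal/mol in free energy; the correction is +14.9 kcal/mol. Two molecules become one unit at the saddle point, so free motion turns into vibration: the entropy term alone comes to +14.7 kcal/mol. 118 reactions counted for the class: a median correction of +13.4 kcal/mol, four in five between +11.8 kcal/mol and +15.2 kcal/mol; here it lies inside that range. For a further reaction of the class: its electronic barrier plus 13.4 kcal/mol, margin 1.8 kcal/mol: enough in at least four of five counted reactions. For this reaction the sum is 17.6 kcal/mol, the computed barrier 19.1 kcal/mol: a gap of 1.5 kcal/mol, inside the margin.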